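Two groups sit right on the reacting atoms in `CS(=O)(=O)[C:5]([CH:8]=[CH2:9])=[CH2:3].NC(=O)[CH:7]=[CH2:6]>>CS(=O)(=O)[C:5]1=[CH:8][CH2:9][CH2:6][C@@H:7](C(N)=O)[CH2:3]1`: a methylsulfonyl group on C5 and a carbamoyl group on C7. C5 has C3 and C8 as neighbours, and C7 has C6 next to it. Two bonds form, C9-C6 and C3-C7, so a six-membered ring closes. C8-C5 rises to a double bond in the product, while C9-C8, C5-C3 and C6-C7 each drop to a single bond. The step drawn here, read from left to right, is a Diels-Alder reaction. The path calculated here runs through an endo transition state, with the carbamoyl group as the reference group.

When a colleague quotes me a barrier for a step like this, I want to know which barrier is meant. How high is it? Does the number stay the same when the kind of energy changes? And what happens to it when the count starts from a different place?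

What follows is electronic energy at ωB97M-V/def2-TZVP on geometries from B3LYP-D3(BJ)/def2-SVP in the gas phase wherever nothing else is named, with each barrier counted from the separated molecules. On that footing the step has a 12.7 kcal/mol barrier in electronic energy above the separated molecules at ωB97M-V/def2-TZVP//B3LYP-D3(BJ)/def2-SVP in the gas phase.

Now go through the kinds of energy one at a time. Zero-point energy is the energy of vibration that a molecule keeps even in its lowest vibrational state. With that term counted in, the step has a 15.0 kcal/mol barrier in electronic energy with zero-point energy above the separated molecules at ωB97M-V/def2-TZVP//B3LYP-D3(BJ)/def2-SVP in the gas phase. Moving on to enthalpy, the calculation has a 13.9 kcal/mol barrier in enthalpy above the separated molecules at ωB97M-V/def2-TZVP//B3LYP-D3(BJ)/def2-SVP in the gas phase. Free energy is the number a synthetic chemist tends to ask for, and here the step shows a 29.1 kcal/mol barrier in free energy (harmonic, 1 atm) above the separated molecules at ωB97M-V/def2-TZVP//B3LYP-D3(BJ)/def2-SVP in the gas phase. A different handling of the low modes brings a 29.5 kcal/mol barrier in free energy (low modes after Grimme, 1 atm) above the separated molecules at ωB97M-V/def2-TZVP//B3LYP-D3(BJ)/def2-SVP in the gas phase. Moving the standard state brings a 27.3 kcal/mol barrier in free energy (harmonic, 1 M) above the separated molecules at ωB97M-V/def2-TZVP//B3LYP-D3(BJ)/def2-SVP in the gas phase, and alongside it a 27.6 kcal/mol barrier in free energy (low modes after Grimme, 1 M) above the separated molecules at ωB97M-V/def2-TZVP//B3LYP-D3(BJ)/def2-SVP in the gas phase.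

Up to here every count has started from the two molecules apart. The two partners can also form a complex, and that gives a second place to start. From there the calculation has a 22.9 kcal/mol barrier in electronic energy above the complex of the two partners at ωB97M-V/def2-TZVP//B3LYP-D3(BJ)/def2-SVP in the gas phase. The free-energy count from that same complex comes to a 27.6 kcal/mol barrier in free energy (harmonic, 1 M) above the complex of the two partners at ωB97M-V/def2-TZVP//B3LYP-D3(BJ)/def2-SVP in the gas phase.

That leaves the question of where the step leads. The path has a reaction energy in electronic energy between the minima at the two ends of the path at B3LYP-D3(BJ)/def2-SVP in the gas phase that comes to -33.1 kcal/mol. It also has a reaction energy in electronic energy between the minima at the two ends of the path at ωB97M-V/def2-TZVP//B3LYP-D3(BJ)/def2-SVP in the gas phase that comes to -37.8 kcal/mol.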